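One bond has to be made and one has to be broken in `O=[N+]([O-])c1cccc([C:1](=[S:4])[O:3][c:9]2ccccc2)c1>>O=[N+]([O-])c1cccc([C:1]([S:4][c:9]2ccccc2)=[O:3])c1`: C9-S4 forms and C9-O3 breaks. The phenyl ring goes with its carbon C9, moving from O3 over to S4. C1 keeps both of those atoms and stays on the nitro-bearing ring. In the same step C1-S4 drops to a single bond and O3-C1 rises to a double bond. As drawn, from left to right, this step is a 1,3 shift of an aryl group from oxygen to sulfur in O-aryl thiono compounds.

As a synthetic chemist, I have two things to ask. How high is the saddle point between these two structures? And when somebody hands me "the barrier", which number is it, and how far does that number move with the kind of energy and with the method?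

Every figure needs a footing, and this is the one I start from: the setting, unless another is named: electronic energy, ωB97M-V/def2-TZVP//B3LYP-D3(BJ)/def2-SVP, the gas phase, with a barrier measured from the reactant at its lowest located minimum. On that footing, the calculation puts the step at a barrier of 44.3 kcal/mol above the reactant at its lowest located minimum, in electronic energy at ωB97M-V/def2-TZVP//B3LYP-D3(BJ)/def2-SVP in the gas phase. That is the bare electronic figure, and I now walk through the other kinds of energy one at a time.

Zero-point energy is the first stop, with a barrier of 42.5 kcal/mol above the reactant at its lowest located minimum, in electronic energy with zero-point energy at ωB97M-V/def2-TZVP//B3LYP-D3(BJ)/def2-SVP in the gas phase. As a shift, the barrier, counted from the reactant at its lowest located minimum, falls by 1.8 kcal/mol when electronic energy with zero-point energy takes the place of electronic energy at B3LYP-D3(BJ)/def2-SVP in the gas phase.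

The enthalpy of activation is the heat content of the saddle point minus that of the reactant, at constant pressure, with zero-point and thermal energy included. Enthalpy is the next stop, with a barrier of 42.4 kcal/mol above the reactant at its lowest located minimum, in enthalpy at ωB97M-V/def2-TZVP//B3LYP-D3(BJ)/def2-SVP in the gas phase. Written as a shift, the barrier, counted from the reactant at its lowest located minimum, falls by 1.9 kcal/mol when enthalpy takes the place of electronic energy at B3LYP-D3(BJ)/def2-SVP in the gas phase.

Then comes free energy, at a barrier of 43.6 kcal/mol above the reactant at its lowest located minimum, in free energy (harmonic, 1 atm) at ωB97M-V/def2-TZVP//B3LYP-D3(BJ)/def2-SVP in the gas phase. Here the barrier, counted from the reactant at its lowest located minimum, moves by 0.7 kcal/mol when free energy (harmonic, 1 atm) takes the place of electronic energy at B3LYP-D3(BJ)/def2-SVP in the gas phase: the two values count as about the same.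

The treatment of low modes is the next thing to vary, and that choice gives a barrier of 42.9 kcal/mol above the reactant at its lowest located minimum, in free energy (low modes after Grimme, 1 atm) at ωB97M-V/def2-TZVP//B3LYP-D3(BJ)/def2-SVP in the gas phase. In the same terms, the barrier, counted from the reactant at its lowest located minimum, falls by 1.4 kcal/mol when free energy (low modes after Grimme, 1 atm) takes the place of electronic energy at B3LYP-D3(BJ)/def2-SVP in the gas phase.

The standard state closes this part. The other standard state gives a barrier of 43.6 kcal/mol above the reactant at its lowest located minimum, in free energy (harmonic, 1 M) at ωB97M-V/def2-TZVP//B3LYP-D3(BJ)/def2-SVP in the gas phase. With the low modes handled as before, it gives a barrier of 42.9 kcal/mol above the reactant at its lowest located minimum, in free energy (low modes after Grimme, 1 M) at ωB97M-V/def2-TZVP//B3LYP-D3(BJ)/def2-SVP in the gas phase. As a shift for the first of these, the barrier, counted from the reactant at its lowest located minimum, moves by 0.7 kcal/mol when free energy (harmonic, 1 M) takes the place of electronic energy at B3LYP-D3(BJ)/def2-SVP in the gas phase: the two values count as about the same. And for the second, the barrier, counted from the reactant at its lowest located minimum, falls by 1.4 kcal/mol when free energy (low modes after Grimme, 1 M) takes the place of electronic energy at B3LYP-D3(BJ)/def2-SVP in the gas phase.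

Now I hold the structures fixed and change the method alone. Keeping the structures of the saddle point and of the minima on both sides as B3LYP-D3(BJ)/def2-SVP gave them, the barrier in electronic energy above the reactant at its lowest located minimum in the gas phase is 42.8 kcal/mol at B3LYP-D3(BJ)/def2-SVP, 42.0 kcal/mol at B3LYP-D3(BJ)/6-31G(d), 41.5 kcal/mol at PBE0-D3(BJ)/def2-TZVP, 44.6 kcal/mol at ωB97X-D/6-311+G(d,p) and 44.3 kcal/mol at ωB97M-V/def2-TZVP. Each method can also be read against the one that made the structures. Taking them in turn, from B3LYP-D3(BJ)/def2-SVP to B3LYP-D3(BJ)/6-31G(d)//B3LYP-D3(BJ)/def2-SVP the barrier, counted from the reactant at its lowest located minimum, moves by 0.8 kcal/mol: the two values count as about the same; both barriers are in electronic energy in the gas phase. Next, from B3LYP-D3(BJ)/def2-SVP to PBE0-D3(BJ)/def2-TZVP//B3LYP-D3(BJ)/def2-SVP the barrier, counted from the reactant at its lowest located minimum, falls by 1.3 kcal/mol; both barriers are in electronic energy in the gas phase. And for the final comparison, from B3LYP-D3(BJ)/def2-SVP to ωB97X-D/6-311+G(d,p)//B3LYP-D3(BJ)/def2-SVP the barrier, counted from the reactant at its lowest located minimum, rises by 1.8 kcal/mol; both barriers are in electronic energy in the gas phase.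

That leaves the place where the step leads. The step closes with a reaction energy of -9.3 kcal/mol between the minima at the two ends of the path, in electronic energy at B3LYP-D3(BJ)/def2-SVP in the gas phase. The same step shows a reaction energy of -11.1 kcal/mol between the minima at the two ends of the path, in electronic energy at ωB97M-V/def2-TZVP//B3LYP-D3(BJ)/def2-SVP in the gas phase.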